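`C/[N+:1]([O-:4])=[CH:8]/c1ccccc1F.C/[CH:7]=[CH:2]\C=O`

We start with the ring of five reacting atoms at the saddle point, the ring in which the bonds change: O4, N1, C8, C7 and C2. Here is the step on the board: `C/[N+:1]([O-:4])=[CH:8]/c1ccccc1F.C/[CH:7]=[CH:2]\C=O>>C[N:1]1[O:4][C@@H:2](C=O)[C@@H:7](C)[C@@H:8]1c1ccccc1F`. As drawn, from left to right, this step is a 1,3-dipolar cycloaddition of a nitrone to an alkene.

Let us read the left side. N1 carries a methyl group and a formal positive charge, O4 carries a formal negative charge, and C8 carries the fluorinated benzene ring. In the second molecule, C7 carries a methyl group, C2 carries the formyl group, and these two carbons share the double bond. Now the changes as drawn: C8-C7 forms, O4-C2 forms, C8-N1 drops to a single bond and C7-C2 drops to a single bond. The saddle point is endo, with the formyl group as the reference, and s-cis.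

The saddle point and the minima on both sides are optimised at B3LYP-D3(BJ)/def2-SVP, and the other two levels are single points on those structures. How high is the saddle point above the separated molecules? How far does that number differ from level to level? And what does each level say of the energy between the two sides?

We write down our convention now: here the level is B3LYP-D3(BJ)/def2-SVP in the gas phase, energies are told in electronic energy and a barrier is measured from the separated molecules, save where something else is named. We take the shifts ahead of the barriers themselves. Going from B3LYP-D3(BJ)/def2-SVP to PBE0-D3(BJ)/def2-TZVP//B3LYP-D3(BJ)/def2-SVP, in electronic energy in the gas phase, raises the barrier, counted from the separated molecules, by 3.0 kcal/mol. Next on the board, going from B3LYP-D3(BJ)/def2-SVP to ωB97X-D/6-311+G(d,p)//B3LYP-D3(BJ)/def2-SVP, in electronic energy in the gas phase, raises the barrier, counted from the separated molecules, by 3.9 kcal/mol.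

Now we put the barriers themselves in a row, starting from the geometry's own level: the barrier in electronic energy above the separated molecules in the gas phase, always with the saddle point and the minima on both sides as optimised at B3LYP-D3(BJ)/def2-SVP, comes to 8.6 kcal/mol at B3LYP-D3(BJ)/def2-SVP, 11.6 kcal/mol at PBE0-D3(BJ)/def2-TZVP and 12.5 kcal/mol at ωB97X-D/6-311+G(d,p).

That leaves the two ends of the path. The calculation assigns the step a -20.9 kcal/mol reaction energy at B3LYP-D3(BJ)/def2-SVP in the gas phase, in electronic energy, between the separate, relaxed molecules of the two sides. Beside it we write a -24.2 kcal/mol reaction energy at PBE0-D3(BJ)/def2-TZVP//B3LYP-D3(BJ)/def2-SVP in the gas phase, in electronic energy, between the separate, relaxed molecules of the two sides. The last entry on the board is a -26.4 kcal/mol reaction energy at ωB97X-D/6-311+G(d,p)//B3LYP-D3(BJ)/def2-SVP in the gas phase, in electronic energy, between the separate, relaxed molecules of the two sides.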